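A: Look at the drawing first: `C/[CH:2]=[CH:1]/[CH2:5][CH2:7]/[CH:4]=[CH:3]/CO`. C2 carries a methyl group and C3 carries a hydroxymethyl group. C2 is doubly bonded to C1, C3 is doubly bonded to C4, and C5 and C7 are the two methylene carbons that join C1 to C4.

B: So the two groups stand at the two ends of the chain of six reacting carbons?

A: Yes, and those ends are what meet. C2-C3 forms and C5-C7 breaks. Then C1-C5 rises to a double bond and C7-C4 rises to a double bond, while C2-C1 drops to a single bond and C4-C3 drops to a single bond. The whole change is `C/[CH:2]=[CH:1]/[CH2:5][CH2:7]/[CH:4]=[CH:3]/CO>>C[C@@H:2]([CH:1]=[CH2:5])[C@@H:3](CO)[CH:4]=[CH2:7]`.

B: Where is the fork, if both paths change those same bonds?

A: In the name. The six reacting atoms form a ring at the transition state, a chair on one path and a boat on the other. The chair path leads to `[CH2:7]=[CH:4][C@H:3](CO)[C@@H:2](C)[CH:1]=[CH2:5]` and the boat path leads to `[CH2:5]=[CH:1][C@@H:2](C)[C@H:3]([CH:4]=[CH2:7])CO`. The two products carry the same groups on C2 and C3, in different relative configuration.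

B: What would one expect from the structures alone, before any calculation?

A: The forecaster reasoned that the chair would keep the two allyl fragments staggered. It reasoned that the boat would eclipse them and bring their central carbons close together. It thought that the methyl and hydroxymethyl groups could both take pseudoequatorial positions in the chair. It judged that neither group would penalize the chair. The forecaster argued that nothing in this open chain would overturn that preference. The forecaster expected that the chair path would have the lower barrier and that the gap between the two barriers would be of a definite size.

B: The barriers, then?

A: What follows is electronic energy at ωB97M-V/def2-TZVP on geometries from B3LYP-D3(BJ)/def2-SVP in the gas phase wherever nothing else is named, with each barrier counted from the reactant at its lowest located minimum. The blind forecast that the chair path would have the lower barrier holds: the barrier in electronic energy above the reactant at its lowest located minimum at ωB97M-V/def2-TZVP//B3LYP-D3(BJ)/def2-SVP in the gas phase on the chair path, 39.9 kcal/mol, is lower than that on the boat path, 50.1 kcal/mol.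

B: How wide is the gap?

A: The blind forecast of 6.0 kcal/mol for the gap by which the chair path would lie below the other, both barriers taken in electronic energy above the reactant at its lowest located minimum at ωB97M-V/def2-TZVP//B3LYP-D3(BJ)/def2-SVP in the gas phase, came out 4.2 kcal/mol too small. The chair path is favoured over the boat path, of the paths computed: the barrier in electronic energy above the reactant at its lowest located minimum at ωB97M-V/def2-TZVP//B3LYP-D3(BJ)/def2-SVP in the gas phase of the boat path lies 10.2 kcal/mol above that of the chair path.

B: Now the transition states. What can be said of how far each has come?

A: For the bonds and atoms, the charges are IAO charges and the bond orders are of Wiberg's kind, in the IAO basis, at B3LYP-D3(BJ)/def2-SVP. In the calculation, the transition state is central in both paths. For the bonds that form and break, and for the atoms at their ends, the two paths are about the same in the mean share of their change in bond order that the two forming and breaking bonds have made, the charge on C2, the charge on C5, the charge on C7 and the charge on C3, all at the transition state.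

B: Then where do they part? How evenly do C2-C3 and C5-C7 change on each path?

A: The synchronicity at the boat transition state, 0.74, is smaller than that at the chair transition state, 0.90. On the boat path the two bonds can be named one by one: C5-C7 is further along than C2-C3 at the boat transition state.

B: What about the two sides of each reaction, reactant against product?

A: For the overall change, the reaction energy in electronic energy between the separate, relaxed molecules of the two sides at ωB97M-V/def2-TZVP//B3LYP-D3(BJ)/def2-SVP in the gas phase on the chair path, 1.6 kcal/mol, and that on the boat path, 2.1 kcal/mol, are about the same.

B: What of the energies from the geometry step itself?

A: They give a second pair of barriers: the barrier in electronic energy above the reactant at its lowest located minimum at B3LYP-D3(BJ)/def2-SVP in the gas phase on the boat path, 42.2 kcal/mol, is higher than that on the chair path, 34.8 kcal/mol.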